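`[H]/[N:7]=[CH:3]/N.C[C:4]1([NH2:1])C[CH2:2]1`

What changes when these two molecules react, how far and which way is the barrier of the step corrected between two kinds of energy, and what margin belongs on a further step of its class? The bonds change in a ring of six reacting atoms at the saddle point, namely C4, N1, H1, N7, C3 and C2, in the reaction `[H]/[N:7]=[CH:3]/N.C[C:4]1([NH2:1])C[CH2:2]1>>[H]/[N:1]=[C:4](\C)C[CH2:2][CH:3](N)[NH2:7]`. A carbon-carbon bond forms, a hydrogen-nitrogen bond forms, a carbon-carbon bond breaks, a hydrogen-nitrogen bond breaks, a carbon-nitrogen single bond becomes a double bond and a carbon-nitrogen double bond becomes a single bond: this pattern the step shares with the other members of its class, steps that start from two molecules, all from a public data set, all recomputed at one level. Of a structure only the changing bonds, and which of them have an atom in common, decide on membership; 10 non-hydrogen atoms is the largest member's size. One molecule is formamidine: C3 bears one hydrogen, an amino group and a double bond to N7, and N7 bears one hydrogen. The other is a cyclopropane with three ring carbons, C4, C2 and one further methylene. C4 bears a methyl group and the amino nitrogen N1, which holds H1 and one further hydrogen, and C2 is a methylene. C3-C2 forms and C2-C4 breaks, which opens the cyclopropane. N1-H1 breaks and N7-H1 forms, placing H1 on N7. C4-N1 rises to a double bond and C3-N7 drops to a single bond. The product is an open chain: a carbon chain runs from C4 through the two former ring methylenes to C3, C4 is the carbon of an imine, and C3 bears two amino groups. The two barriers are taken from the separated molecules; one level serves throughout, B3LYP-D3(BJ)/def2-SVP, for geometries and harmonic frequencies too; free energies are for ideal gases at 1 atm each, 298.15 K; in this class two molecules meet at the saddle point. Three terms lead from the electronic barrier to the free energy of activation: zero-point energy, thermal enthalpy, and minus the temperature times the entropy, each as a change. A correction of +9.9 kcal/mol leads from this step's barrier of 40.3 kcal/mol in electronic energy to 50.2 kcal/mol in free energy. At the saddle point the two partners travel and tumble as one body; the free motion that is lost shows in the entropy term, +12.4 kcal/mol by itself. 91 steps counted for the class: a median correction of +10.5 kcal/mol, four in five between +8.4 kcal/mol and +11.7 kcal/mol; this step's correction lies inside that range. To estimate a further step of this class, add 10.5 kcal/mol to its electronic barrier and expect to be within 2.1 kcal/mol, as for at least four in five counted steps. Applied here the rule yields 50.8 kcal/mol, the calculation 50.2 kcal/mol; that leaves 0.6 kcal/mol, which is inside the margin. With the geometries unchanged, a better level, ωB97M-V/def2-TZVP, gives this step an electronic barrier of 51.0 kcal/mol.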